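`CC(=O)/[CH:4]=[N+:5](/C)[O-:7].C[C:3]([N+](=O)[O-])=[CH2:1]`

How far is the barrier of this step corrected, and what margin do I keep on a further step?

Start with the ring of five reacting atoms at the saddle point, C4, N5, O7, C3 and C1, and with the reaction that holds them: `CC(=O)/[CH:4]=[N+:5](/C)[O-:7].C[C:3]([N+](=O)[O-])=[CH2:1]>>CC(=O)[C@H:4]1[N:5](C)[O:7][C@@:3](C)([N+](=O)[O-])[CH2:1]1`. The step drawn here, read from left to right, is a 1,3-dipolar cycloaddition of a nitrone to an alkene.

Let us take the two molecules one at a time. The nitrone on the left has C4 double-bonded to N5. C4 also carries one hydrogen and an acetyl group. N5 carries a methyl group and a formal positive charge, and it is bonded to O7, which carries a formal negative charge. The alkene has a methylene end, C1, double-bonded to C3. C3 carries a methyl group and a nitro group.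

Two bonds form: C4-C1 joins the nitrone carbon to the methylene end, and O7-C3 joins the nitrone oxygen to the alkene carbon with the nitro group. C4-N5 drops to a single bond, and C1-C3 drops to a single bond. The saddle point is exo, with the nitro group as reference group, and in it the acetyl carbonyl group lies s-trans to the reacting C4-N5 double bond. In the product the two new bonds close a ring, N5 and O7 are neutral, and C3 bears O7 beside its methyl and nitro groups.

B3LYP-D3(BJ)/def2-SVP for energies, geometries and harmonic frequencies alike, ideal gases at 298.15 K and 1 atm each; in this class two molecules meet at the saddle point, and barriers count from the separated molecules. To reach a free energy of activation the electronic barrier is corrected for zero-point energy, for thermal enthalpy and, through minus the temperature times its change, for entropy. +14.6 kcal/mol: that is the correction of this step, whose barrier is 5.3 kcal/mol in electronic energy and 19.9 kcal/mol in free energy. +14.1 kcal/mol is the entropy term by itself: where two molecules moved and turned freely, one unit does so at the saddle point, and the rest has become vibration. 318 of this class's steps give a median correction of +14.6 kcal/mol; their middle four fifths span +13.6 kcal/mol to +15.5 kcal/mol; the step told here lies inside that range. On a further step of the class add 14.6 kcal/mol to the electronic barrier and keep a margin of 1.0 kcal/mol: that held in at least four of five counted steps. Here: 19.9 kcal/mol by the sum, 19.9 kcal/mol by the calculation: 0.0 kcal/mol apart, inside the margin.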